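The step is drawn as `COC(=O)[N:9]=[N+:4]=[N-:5].CCC(=O)/[CH:2]=[CH:7]/C>>CCC(=O)[C@H:2]1[N:5]=[N:4][N:9](C(=O)OC)[C@@H:7]1C`. On the left side, an ester group sits on N9, one end of a chain of three nitrogens whose other end is N5, with N4 in the middle. On the alkene, C2 carries a ketone carbonyl group and C7 carries a methyl group, and a double bond joins C2 to C7. As drawn, from left to right, this step is a 1,3-dipolar cycloaddition of an azide to an alkene. Partner A is `COC(=O)[N:9]=[N+:4]=[N-:5]`, which bears N4, N5 and N9, and partner B is `C/[CH:7]=[CH:2]/C(=O)CC`, which bears C2 and C7. Two new bonds have to form, N9-C7 and N5-C2, and they close a ring of five atoms in the product. C7-C2 drops to a single bond, and N9-N4 drops to a single bond as well. In the drawn product the ester group stays on N9 and the ketone carbonyl group stays on C2.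

From the structures alone, the forecaster judged both partners to be electron-poor. It reasoned that the ester group on N9 pulled density out of the azide and that the ketone on C2 pulled density out of the alkene. That mismatch should weaken the pairing of the two partners and should push the barrier up. The forecaster mistook N5 for the more nucleophilic end, which in an azide is the substituted nitrogen, here N9. It reasoned, also mistakenly, that C2 had a large coefficient in the acceptor orbital of the alkene, whereas the ketone puts the large coefficient on the far carbon, C7. On the forecaster's premises, N9 should react less readily because of the ester group, and N9-C7 should also lag because of the methyl group on C7. The forecaster concluded that N5-C2 would be the shorter of the two forming bonds at the transition state, and that it would be further along than N9-C7.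

At the transition state the reacting atoms form a ring of five atoms, in the s-cis form: the oxygen of the carbonyl group on C2 lies on the same side of its bond to C2 as the double bond C7-C2. The optimised structure has N9-C7 at 2.10 Å and N5-C2 at 2.26 Å at the transition state. The forecast of 2.30 Å for N9-C7 proved 0.20 Å too long. As to N5-C2, the forecast of 2.10 Å for N5-C2 proved 0.16 Å too short. On the progress of the bonds, by bond order is meant the Wiberg bond order in the IAO basis, by charge the IAO charge, at B3LYP-D3(BJ)/def2-SVP. The two forming bonds appear as N9-C7 with a bond order of 0.32 at the transition state and N5-C2 with a bond order of 0.30. Inside the partners the same structure has C7-C2 with a bond order of 1.48, N9-N4 with a bond order of 1.35 and N4-N5 with a bond order of 2.17. N9-C7 stands at 34% of its change in bond order, and N5-C2 stands at 31% of its change in bond order. The blind forecast that N5-C2 would be further along than N9-C7 at the transition state does not hold: N9-C7 and N5-C2 are about equally far along at the transition state. On average the two forming bonds stand at 33% of their change in bond order at the transition state, and the saddle point is early. The path runs in one stage.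

Which partner gives electrons at this point? Partner B has given up 0.06 e of charge at the transition state, and partner A has taken up 0.06 e of charge at the transition state.

How high is the climb to this structure? Here the level is ωB97M-V/def2-TZVP//B3LYP-D3(BJ)/def2-SVP in the gas phase, energies are told in electronic energy and a barrier is measured from the complex of the two partners, save where something else is named. Across the functionals, the barrier in electronic energy above the complex of the two partners in the gas phase, always with the saddle point and the minima on both sides as optimised at B3LYP-D3(BJ)/def2-SVP, comes to 19.6 kcal/mol at B3LYP-D3(BJ)/def2-SVP, 25.6 kcal/mol at M06-2X/def2-TZVP, 19.7 kcal/mol at PBE0-D3(BJ)/def2-TZVP, 22.5 kcal/mol at ωB97X-D/6-311+G(d,p) and 23.4 kcal/mol at ωB97M-V/def2-TZVP. The blind forecast of 24.0 kcal/mol for the barrier in electronic energy above the complex of the two partners at ωB97M-V/def2-TZVP//B3LYP-D3(BJ)/def2-SVP in the gas phase proved 0.6 kcal/mol too high, which counts as a hit. The path closes on the ring, with an N9-C7 distance of 1.47 Å at the product end of the path and an N5-C2 distance of 1.49 Å. The step ends with a -24.1 kcal/mol reaction energy in electronic energy between the minima at the two ends of the path at ωB97M-V/def2-TZVP//B3LYP-D3(BJ)/def2-SVP in the gas phase.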